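Across `COC(=O)C[N+:6](=[CH2:4])[O-:1].C/[CH:9]=[CH:7]\C(F)(F)F>>COC(=O)C[N:6]1[CH2:4][C@H:9](C)[C@H:7](C(F)(F)F)[O:1]1` two bonds have to be made, C4-C9 and O1-C7. C4 is the methylene carbon on N6, and O1 is the oxygen on N6 that carries the formal negative charge, while N6 itself carries the formal positive charge. The third group on N6 is a methylene bearing the methyl ester. On the alkene, C9 carries the methyl group and C7 the trifluoromethyl group. C4-N6 and C9-C7 are both drawn double on the left, and each drops to a single bond. The product holds a ring of five atoms: N6, C4, C9, C7 and O1.

The step drawn here, read from left to right, is a 1,3-dipolar cycloaddition of a nitrone to an alkene.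

Where do the structures come from? The saddle point and the minima on both sides were optimised at B3LYP-D3(BJ)/def2-SVP in gas phase. At the saddle point the reacting atoms form a ring of five atoms, and its shape is exo, with methyl as the reference group. Every other level named here is a single point on these structures.

Two questions are open. How high is the barrier at the level of the geometry? And what do the other levels give on the very same structures?

Unless something else is named, an energy here is an electronic energy at B3LYP-D3(BJ)/def2-SVP in the gas phase and a barrier is counted from the separated molecules. The calculation gives this step a 3.9 kcal/mol barrier above the separated molecules, in electronic energy at B3LYP-D3(BJ)/def2-SVP in the gas phase.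

What does another basis set give? The single point there comes to a 3.5 kcal/mol barrier above the separated molecules, in electronic energy at B3LYP-D3(BJ)/6-31G(d)//B3LYP-D3(BJ)/def2-SVP in the gas phase. A second functional on that basis set brings a 5.6 kcal/mol barrier above the separated molecules, in electronic energy at M06-2X/6-31G(d)//B3LYP-D3(BJ)/def2-SVP in the gas phase. A third functional, on the basis set of the geometry's own level, brings a 6.7 kcal/mol barrier above the separated molecules, in electronic energy at ωB97X-D/def2-SVP//B3LYP-D3(BJ)/def2-SVP in the gas phase. That third functional on the last basis set of the series brings a 12.8 kcal/mol barrier above the separated molecules, in electronic energy at ωB97X-D/def2-TZVP//B3LYP-D3(BJ)/def2-SVP in the gas phase.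

Now the two sides of the reaction, taken on the same structures. The level of the geometry gives a -35.9 kcal/mol reaction energy between the separate, relaxed molecules of the two sides, in electronic energy at B3LYP-D3(BJ)/def2-SVP in the gas phase. The other basis set gives a -37.4 kcal/mol reaction energy between the separate, relaxed molecules of the two sides, in electronic energy at B3LYP-D3(BJ)/6-31G(d)//B3LYP-D3(BJ)/def2-SVP in the gas phase. The second functional gives a -46.5 kcal/mol reaction energy between the separate, relaxed molecules of the two sides, in electronic energy at M06-2X/6-31G(d)//B3LYP-D3(BJ)/def2-SVP in the gas phase. The third functional gives a -42.4 kcal/mol reaction energy between the separate, relaxed molecules of the two sides, in electronic energy at ωB97X-D/def2-SVP//B3LYP-D3(BJ)/def2-SVP in the gas phase, and on the last basis set it gives a -33.9 kcal/mol reaction energy between the separate, relaxed molecules of the two sides, in electronic energy at ωB97X-D/def2-TZVP//B3LYP-D3(BJ)/def2-SVP in the gas phase.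

One question remains: how far does each barrier stand from the value at the geometry's own level? The levels come in the same order as before. For the other basis set, from B3LYP-D3(BJ)/def2-SVP to B3LYP-D3(BJ)/6-31G(d)//B3LYP-D3(BJ)/def2-SVP the barrier, counted from the separated molecules, moves by 0.4 kcal/mol: the two values count as about the same; both barriers are in electronic energy in the gas phase. For the second functional, from B3LYP-D3(BJ)/def2-SVP to M06-2X/6-31G(d)//B3LYP-D3(BJ)/def2-SVP the barrier, counted from the separated molecules, rises by 1.7 kcal/mol; both barriers are in electronic energy in the gas phase. For the third functional, from B3LYP-D3(BJ)/def2-SVP to ωB97X-D/def2-SVP//B3LYP-D3(BJ)/def2-SVP the barrier, counted from the separated molecules, rises by 2.8 kcal/mol; both barriers are in electronic energy in the gas phase. For the last basis set of the series, from B3LYP-D3(BJ)/def2-SVP to ωB97X-D/def2-TZVP//B3LYP-D3(BJ)/def2-SVP the barrier, counted from the separated molecules, rises by 8.9 kcal/mol; both barriers are in electronic energy in the gas phase.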